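What sits on the reacting atoms as drawn? In `[CH2:8]=[S+:7][O-:1].C/[CH:5]=[CH:3]\C=O>>C[C@H:5]1[O:1][S:7][CH2:8][C@H:3]1C=O`, C5 carries a methyl group and C3 carries the formyl group, while C8 is a methylene end joined to S7, and S7 in turn carries O1. As drawn, from left to right, this step is a 1,3-dipolar cycloaddition of a sulfine (a thiocarbonyl oxide) to an alkene. Partner A is `[CH2:8]=[S+:7][O-:1]`, which bears O1, S7 and C8, and partner B is `C/[CH:5]=[CH:3]\C=O`, which bears C3 and C5.

What has to change? Two bonds form, C8-C3 and O1-C5, and they close a five-membered ring of O1, S7, C8, C3 and C5. C3-C5 drops to a single bond, and so does C8-S7.

What could the structures alone tell us about the way there? The forecaster reasoned that the aldehyde group would pull electron density from C5 and that C3 would stay relatively electron rich. The forecaster judged O1 the nucleophilic end of partner A and C8 the electrophilic end beside the positive sulfur. O1 should therefore attack C5, and C8 should close onto C3 later. The forecaster expected O1-C5 to be further along than C8-C3 at the transition state, with a short O1-C5 distance and a long C8-C3 distance. The forecaster reasoned that the sulfine would be a reactive dipole and that partner B would be only a moderate partner, and it guessed a barrier from that.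

Those are only expectations, so the geometry comes first. Is there one saddle point between the two sides? The calculation locates one with a single imaginary frequency of 424i cm-1, and the path has a single stage. The optimised structure has 2.32 Å for C8-C3 and 2.04 Å for O1-C5 at the transition state. The forecast of 2.50 Å for C8-C3 is 0.18 Å longer than the calculated value. As for the oxygen end of the dipole, the forecast of 2.10 Å for O1-C5 is 0.06 Å longer than the calculated value and counts as a hit.

Distances alone leave open how much bonding is present. Turning to bond orders, the charges are IAO charges and the bond orders are of Wiberg's kind, in the IAO basis, at B3LYP-D3(BJ)/def2-SVP. Here the bond order of C8-C3 at the transition state, 0.32, and that of O1-C5, 0.37, are about the same. Measured against the whole path, C8-C3 stands at 32% of its change in bond order at the transition state, and O1-C5 stands at 38% of its change in bond order. The blind forecast that O1-C5 would be further along than C8-C3 at the transition state has the numbers leaning in its favour: they put O1-C5 ahead, though not by enough on every measure for a firm call. What of the old bonds? The same structure has C8-S7 with a bond order of 1.41 at the transition state and C3-C5 with a bond order of 1.39.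

Where between the two sides does this point lie? On average the two forming bonds stand at 35% of their change in bond order, and the transition state is early.

That leaves the height of the climb, and here a sceptic wants to know what the answer depends on. For the energies, the level is ωB97M-V/def2-TZVP//B3LYP-D3(BJ)/def2-SVP in the gas phase and the energies are given in enthalpy, unless something else is named; a barrier is counted from the separated molecules. How much does the method matter? On the geometries optimised at B3LYP-D3(BJ)/def2-SVP, the saddle point's and those of the minima on both sides, the barrier in enthalpy above the separated molecules in the gas phase comes to 7.1 kcal/mol at B3LYP-D3(BJ)/def2-SVP, 14.9 kcal/mol at B3LYP/6-31G(d), 10.3 kcal/mol at M06-2X/6-311+G(d,p), 13.5 kcal/mol at PBE0-D3(BJ)/def2-TZVP and 17.2 kcal/mol at ωB97M-V/def2-TZVP. The blind forecast of 17.0 kcal/mol for the barrier in enthalpy above the separated molecules at ωB97M-V/def2-TZVP//B3LYP-D3(BJ)/def2-SVP in the gas phase lies 0.2 kcal/mol under the calculated value and counts as a hit.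

One question remains: where does the step end? The closed ring comes with a reaction energy in enthalpy between the separate, relaxed molecules of the two sides at ωB97M-V/def2-TZVP//B3LYP-D3(BJ)/def2-SVP in the gas phase that comes to -31.5 kcal/mol.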